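What can be read off the drawing alone? The reactant `C[C:5](=O)[CH2:8][C@H:3](O)[NH2:7]` is a short chain. C5 is a ketone carbon that carries a methyl group and a doubly bonded oxygen. Its neighbour is the methylene carbon C8. Then comes C3, which bears a hydroxyl group, one hydrogen and the amino nitrogen N7. The products are the enol `O[CH:3]=[CH2:8]` and the amide `C[C:5](=O)[NH2:7]`. To get there, C5-N7 forms, C8-C5 breaks and C3-N7 breaks, while C3-C8 rises to a double bond. The nitrogen changes its carbon partner, and the chain gives way to two molecules. The four reacting atoms N7, C5, C8 and C3 form a ring of four atoms at the transition state.

What would somebody say who has only these structures? The forecaster reasoned that a ring this tight, with no helper to move protons, should make the step costly. It thought that the hydroxyl oxygen would support the growing double bond, and that the ketone oxygen would take up electron density as the nitrogen adds. The forecaster pictured the nitrogen addition as the opening move, with the two breaking bonds expected to release only afterwards. From this it expected a late transition state. The path should then read as two stages, closure and then fragmentation. The forecaster judged that the two oxygen groups would offset part of the cost of the ring.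

Each of these points needs a number, and numbers need their conventions. For the energies, energies are given in electronic energy at B3LYP-D3(BJ)/def2-SVP in the gas phase, unless something else is named, and a barrier is counted from the minimum at the reactant end of the path. For the bonds, the bond orders are of Wiberg's kind, in the IAO basis and the charges are IAO charges.

Where do the three bonds stand at a point on the way up, and what has been paid there? In the calculation, at 26% of the stretch of the path in which the bonds change the electronic energy at B3LYP-D3(BJ)/def2-SVP in the gas phase is 34.6 kcal/mol above the minimum at the reactant end of the path, with C5-N7 at 1.86 Å (bond order 0.37), C8-C5 at 1.59 Å (0.89), C3-N7 at 1.57 Å (0.89).

The next thing to look at is the top of the path, with the same three bonds and the energy beside them. There, at 56% of that stretch the energy is 61.0 kcal/mol, with C5-N7 at 1.58 Å (bond order 0.78), C8-C5 at 1.80 Å (0.61), C3-N7 at 2.03 Å (0.39). This point is the saddle itself, and the climb comes out as a 61.0 kcal/mol barrier in electronic energy above the minimum at the reactant end of the path at B3LYP-D3(BJ)/def2-SVP in the gas phase. Does a second functional on the same geometry tell another height? It yields a 64.7 kcal/mol barrier in electronic energy above the minimum at the reactant end of the path at ωB97M-V/def2-TZVP//B3LYP-D3(BJ)/def2-SVP in the gas phase. On the height, then: the blind forecast of 47.0 kcal/mol for the barrier in electronic energy above the minimum at the reactant end of the path at B3LYP-D3(BJ)/def2-SVP in the gas phase came out 14.0 kcal/mol too low.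

How far through the bond changes does the top lie? The blind forecast that the transition state would be late does not hold: judged by how far the bond changes have come, the transition state is central.

Is there any pause on the way, a closed ring that lives for a stretch of the path? As to the course of the path, the forecast that the path would run in two stages does not hold: the path has a single stage.

What remains is the sequence of the bonds. For one pair of them the computed path gives an answer: along the path C8-C5 lags behind C5-N7. The two bonds at nitrogen are a separate matter. The blind forecast that C5-N7 would change before C3-N7 along the path has the numbers leaning in its favour: they put C5-N7 ahead, though not by enough on every measure for a firm call.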